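`C[C:7]([CH3:1])=[CH:6][CH-:10][N+:3]#[C:4]C#N`

The question is what changing the group on C4 from cyano to cyclopentyl does to the shift of H1 from C1 to C4.

Both reactions share one frame, drawn here for the cyano member: `C[C:7]([CH3:1])=[CH:6][CH-:10][N+:3]#[C:4]C#N>>C[C:7](=[CH2:1])/[CH:6]=[CH:10]\[N:3]=[CH:4]\C#N`. C7 carries two methyl groups, and C1 is one of these methyl carbons. C7 is doubly bonded to C6, and C6 is joined to C10, which bears the formal negative charge. C10 sits on N3, which bears the formal positive charge and is triply bonded to C4. The atoms between C1 and C4 thus run C7, C6, C10, N3. In both reactions H1-C1 breaks and H1-C4 forms. The drawn structures also show that C1-C7 rises to a double bond, C6-C10 rises to a double bond, C7-C6 drops to a single bond and N3-C4 drops to a double bond.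

One thing differs: the group on C4. The cyano member starts from `C[C:7]([CH3:1])=[CH:6][CH-:10][N+:3]#[C:4]C#N`, the cyclopentyl member from `C[C:7]([CH3:1])=[CH:6][CH-:10][N+:3]#[C:4]C1CCCC1`. The cyano group is a carbon triply bonded to a nitrogen. The cyclopentyl group is a saturated ring of five carbons. C4 gains a bond in this step: the change sits directly on a reacting atom. How high is the barrier in each member? How long are the two partial bonds to H1 at each transition state, what charge sits on C4 there, and where does each step end?

Unless the sentence names something else, read every energy as electronic energy at ωB97M-V/def2-TZVP on geometries from B3LYP-D3(BJ)/def2-SVP in the gas phase and every barrier as measured from the reactant at its lowest located minimum. For the barrier, the calculation finds that going from the cyano member to the cyclopentyl member lowers the barrier in electronic energy above the reactant at its lowest located minimum at ωB97M-V/def2-TZVP//B3LYP-D3(BJ)/def2-SVP in the gas phase by 1.3 kcal/mol, from 16.2 kcal/mol to 14.9 kcal/mol.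

Now the transition states. Bond orders are Wiberg bond orders in the IAO basis and charges are IAO charges, at B3LYP-D3(BJ)/def2-SVP. The group stands on C4, and the bond that closes there is H1-C4. H1-C1 lies at the other end of the chain. In the optimised structures, H1-C4 at the transition state of the cyano member, 1.40 Å, is longer than H1-C1, 1.31 Å, and H1-C4 at the transition state of the cyclopentyl member, 1.41 Å, is longer than H1-C1, 1.31 Å. Set side by side, the two members are about the same in the H1-C4 distance, the H1-C1 distance, the charge on H1 and the charge on C1, all at the transition state.

How far has each bond come in each member? At the transition state of the cyano member, H1-C1 and H1-C4 are about equally far along, and H1-C1 and H1-C4 are about equally far along at the transition state of the cyclopentyl member. As for the position on the path, the transition state is central in both members.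

What charge sits on the atom that bears the changed group? The charge on C4 at the transition state of the cyclopentyl member, 0.02 e, is more positive than that at the transition state of the cyano member, -0.02 e.

Where does each step end? The cyano member reaches `[CH2:1]=[C:7](C)/[CH:6]=[CH:10]\[N:3]=[CH:4]\C#N` and the cyclopentyl member reaches `[CH2:1]=[C:7](C)/[CH:6]=[CH:10]\[N:3]=[CH:4]\C1CCCC1`, each with the former H1 on C4. The reaction energy in electronic energy between the reactant and the product, each at its lowest located minimum at ωB97M-V/def2-TZVP//B3LYP-D3(BJ)/def2-SVP in the gas phase for the cyano member, -24.8 kcal/mol, is higher than that for the cyclopentyl member, -26.5 kcal/mol.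

Back at the barriers, the barrier in electronic energy above the reactant at its lowest located minimum at B3LYP-D3(BJ)/def2-SVP in the gas phase for the cyano member, 13.5 kcal/mol, and that for the cyclopentyl member, 12.7 kcal/mol, are about the same.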